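`C[C:4]1=[CH:6][CH:1]=[CH:2]C1.N#C[CH:9]=[CH2:8]`

Six atoms carry every change of bonding in this step: C4, C6, C1 and C2 of the diene `C[C:4]1=[CH:6][CH:1]=[CH:2]C1`, and C8 and C9 of its partner `N#C[CH:9]=[CH2:8]`. At the saddle point these reacting atoms form a ring of six, and the arrangement there is endo. C4-C9 forms and C2-C8 forms. Within the diene, C4-C6 drops to a single bond and C1-C2 drops to a single bond, while C6-C1 rises to a double bond. In the alkene, C9-C8 drops to a single bond. C4 bears the methyl group and C9 bears the cyano group, so the new bond C4-C9 joins the two substituted carbons, and the methylene end C8 goes to C2. The result is the bicyclic nitrile `C[C@]12C=C[C@H](C[C@@H]1C#N)C2`.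

The saddle point and the minima on both sides were optimised at B3LYP-D3(BJ)/def2-SVP in the gas phase, and the two further levels considered for this case are single points on those structures. Two questions are open. How high is the barrier at each of the three levels? How much energy does each level assign to the reaction as a whole?

A convention comes before the energies: what follows is electronic energy at B3LYP-D3(BJ)/def2-SVP in the gas phase wherever nothing else is named, with each barrier counted from the separated molecules. For the climb to this saddle point, keeping the structures of the saddle point and of the minima on both sides as B3LYP-D3(BJ)/def2-SVP gave them, the barrier in electronic energy above the separated molecules in the gas phase is 7.5 kcal/mol at B3LYP-D3(BJ)/def2-SVP, 9.2 kcal/mol at M06-2X/6-31G(d) and 4.9 kcal/mol at PBE0-D3(BJ)/def2-SVP.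

The reaction energies form a separate matter. The geometry's own level yields a reaction energy of -28.5 kcal/mol in electronic energy between the separate, relaxed molecules of the two sides at B3LYP-D3(BJ)/def2-SVP in the gas phase. The first of the single-point levels returns a reaction energy of -34.9 kcal/mol in electronic energy between the separate, relaxed molecules of the two sides at M06-2X/6-31G(d)//B3LYP-D3(BJ)/def2-SVP in the gas phase. From the second single-point level comes a reaction energy of -38.5 kcal/mol in electronic energy between the separate, relaxed molecules of the two sides at PBE0-D3(BJ)/def2-SVP//B3LYP-D3(BJ)/def2-SVP in the gas phase.

What remains is the shift of the barrier against the level of the geometry, taken in the same order of levels. For the first, in electronic energy in the gas phase, the change from B3LYP-D3(BJ)/def2-SVP to M06-2X/6-31G(d)//B3LYP-D3(BJ)/def2-SVP raises the barrier, counted from the separated molecules, by 1.7 kcal/mol. For the second, in electronic energy in the gas phase, the change from B3LYP-D3(BJ)/def2-SVP to PBE0-D3(BJ)/def2-SVP//B3LYP-D3(BJ)/def2-SVP lowers the barrier, counted from the separated molecules, by 2.7 kcal/mol.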